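On the board we write `CC[N+:7](=[CH2:5])[O-:9].S=[C:1]=[N:6]c1ccccc1>>CC[N:7]1[CH2:5][N:6](c2ccccc2)[C:1](=S)[O:9]1`, and the bonds to make are C5-N6 and O9-C1. As drawn, no bond breaks outright. C5 is the methylene end of the dipole and O9 its oxygen; N6 and C1 are the nitrogen and the central carbon of the isothiocyanate group. C5-N7 drops to a single bond, and N6-C1 drops to a single bond. The product ring holds five atoms: N7, C5, N6, C1 and O9. At the transition state the reacting atoms form a ring of five atoms, and the shape is exo.

The step drawn here, read from left to right, is a 1,3-dipolar cycloaddition of a nitrone to an isothiocyanate. This way round at the carbon-nitrogen double bond is one of several ways in which these two partners could add: at either double bond of the isothiocyanate group, and either way round at each; calculation alone does not settle which way such partners take in an experiment.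

How high is the saddle point? And what do we mean by "the barrier", when one saddle point can be quoted in several kinds of energy and from two starting points? We need a convention: energies are given in electronic energy at ωB97M-V/def2-TZVP//B3LYP-D3(BJ)/def2-SVP in the gas phase and a barrier is counted from the separated molecules, unless something else is named. The calculation gives an 11.1 kcal/mol barrier at ωB97M-V/def2-TZVP//B3LYP-D3(BJ)/def2-SVP in the gas phase, in electronic energy, above the separated molecules.

We now take the kinds of energy in turn. The next entry is a 12.5 kcal/mol barrier at ωB97M-V/def2-TZVP//B3LYP-D3(BJ)/def2-SVP in the gas phase, in electronic energy with zero-point energy, above the separated molecules. Then comes an 11.9 kcal/mol barrier at ωB97M-V/def2-TZVP//B3LYP-D3(BJ)/def2-SVP in the gas phase, in enthalpy, above the separated molecules. For free energy we write a 25.8 kcal/mol barrier at ωB97M-V/def2-TZVP//B3LYP-D3(BJ)/def2-SVP in the gas phase, in free energy (harmonic, 1 atm), above the separated molecules. Treating the low modes after Grimme leaves us with a 26.3 kcal/mol barrier at ωB97M-V/def2-TZVP//B3LYP-D3(BJ)/def2-SVP in the gas phase, in free energy (low modes after Grimme, 1 atm), above the separated molecules.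

The standard state of a free energy for dissolved molecules is the reference concentration to which every species is referred, so that the value belongs to that concentration and to no other. On a concentration scale we write a 23.9 kcal/mol barrier at ωB97M-V/def2-TZVP//B3LYP-D3(BJ)/def2-SVP in the gas phase, in free energy (harmonic, 1 M), above the separated molecules. Next comes a 24.4 kcal/mol barrier at ωB97M-V/def2-TZVP//B3LYP-D3(BJ)/def2-SVP in the gas phase, in free energy (low modes after Grimme, 1 M), above the separated molecules.

So far our zero has been the two separated molecules. The two partners also form a complex, the minimum at the reactant end of the path, and the count can start there. Counted from the complex, the saddle point carries a 14.2 kcal/mol barrier at ωB97M-V/def2-TZVP//B3LYP-D3(BJ)/def2-SVP in the gas phase, in electronic energy, above the complex of the two partners. In free energy we have an 18.5 kcal/mol barrier at ωB97M-V/def2-TZVP//B3LYP-D3(BJ)/def2-SVP in the gas phase, in free energy (harmonic, 1 atm), above the complex of the two partners.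

How far apart do the two zeros lie? Counted from the complex of the two partners the barrier in electronic energy at B3LYP-D3(BJ)/def2-SVP in the gas phase is 4.8 kcal/mol higher than counted from the separated molecules. One caution: in a basis of this size each partner borrows the other's basis functions once the two are close, which lowers the complex and the transition state by a few kcal/mol against the separated molecules (basis-set superposition).

What remains is the product end of the path. The step has a -18.3 kcal/mol reaction energy at B3LYP-D3(BJ)/def2-SVP in the gas phase, in electronic energy, between the minima at the two ends of the path. The step has a -24.8 kcal/mol reaction energy at ωB97M-V/def2-TZVP//B3LYP-D3(BJ)/def2-SVP in the gas phase, in electronic energy, between the minima at the two ends of the path.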